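`FC(F)(F)c1ccc(/[CH:5]=[CH:4]/[CH2:2][SiH3:3])cc1>>FC(F)(F)c1ccc([C@@H:5]([CH:4]=[CH2:2])[SiH3:3])cc1`

`C[Si](C)(C)/[CH:5]=[CH:4]/[CH2:2][SiH3:3]>>C[Si](C)(C)[C@@H:5]([CH:4]=[CH2:2])[SiH3:3]`

As drawn, from left to right, either reaction is a 1,3-silyl shift of an allylsilane.

One group separates the two starting materials: the group on C5, which is a para-substituted phenyl ring in the 4-(trifluoromethyl)phenyl member and a silicon bearing three methyl groups in the trimethylsilyl member. The rest of the molecule is identical. In each reactant, a silyl group with three hydrogens, Si3, is bonded to the methylene carbon C2. C2 is bonded to C4, and C4 is double-bonded to C5. In both members the Si3-C5 bond forms and the Si3-C2 bond breaks. C2-C4 rises to a double bond, and C4-C5 drops to a single bond. The silyl group therefore ends up at the opposite end of the three-carbon chain. The varied group is attached directly to C5, an atom that takes on a new bond. In the 4-(trifluoromethyl)phenyl member, the trifluoromethyl group stands on the ring, away from the reacting atoms. Each product has a terminal vinyl group made up of C4 and C2. Its C5 carries a hydrogen, Si3, that vinyl group and the varied group.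

Both members' barriers are counted from the reactant at its lowest located minimum; no structure is optimised anew in the solvent model: the geometries are the gas-phase ones; gaps of 1.0 kcal/mol or less are left uncalled; every barrier below is an electronic energy at B3LYP-D3(BJ)/def2-SVP.

In the gas phase the calculation gives 47.5 kcal/mol for the 4-(trifluoromethyl)phenyl member and 48.1 kcal/mol for the trimethylsilyl member; the gap, 0.6 kcal/mol, is too close to call.

In a conductor-like polarizable continuum model of acetonitrile, the 4-(trifluoromethyl)phenyl member has a barrier of 46.4 kcal/mol and the trimethylsilyl member one of 47.7 kcal/mol; between the two lies a gap of 1.3 kcal/mol, the 4-(trifluoromethyl)phenyl member being the lower.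

With the change of medium the 4-(trifluoromethyl)phenyl member's barrier moves by -1.1 kcal/mol and the trimethylsilyl member's by -0.4 kcal/mol; taken as the trimethylsilyl member's barrier less the 4-(trifluoromethyl)phenyl member's, the gap is +0.6 kcal/mol in the gas phase and +1.3 kcal/mol in the conductor-like model of acetonitrile, a move of 0.7 kcal/mol.

With 245 pairs of 186 reactions of this class counted, the median size of a barrier's move is 1.1 kcal/mol, that of a gap's move 0.3 kcal/mol; 0.9 kcal/mol or less is the move of eight gaps in ten; among the 158 pairs with a called gap in the gas phase the order is the same in the conductor-like model of acetonitrile for 152, the other way round for none and too close to call for 6; the count takes in this pair too.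

When a further pair of the class is taken up, the gap in the gas phase carries over to the conductor-like model of acetonitrile as it is, within 0.9 kcal/mol in eight cases of ten; a barrier by itself moves by 1.1 kcal/mol in the median, at least twice as far as a gap (0.3 kcal/mol); these numbers leave aside how near the continuum model comes to the truth.

This pair's gap moves by 0.7 kcal/mol, within the allowance of 0.9 kcal/mol; and an order that cannot be called in the gas phase is called in the conductor-like model of acetonitrile: the lower barrier is the 4-(trifluoromethyl)phenyl member's.

How often such an estimate holds was counted on some computed cases of the class; for further cases it may hold less often.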